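In `COc1ccccc1[N:3]=[N+:6]=[N-:7].C[C:8]#[C:4]Br>>COc1ccccc1-[n:3]1[n:6][n:7][c:8](C)[c:4]1Br`, the bonds to be made are N3-C4 and N7-C8, and the bonds whose order changes are N3-N6, N6-N7 and C4-C8.

The step drawn here, read from left to right, is a 1,3-dipolar cycloaddition of an azide to an alkyne.

What are the two molecules? The left-hand partner is an aryl azide: a benzene ring carries a methoxy group and, on the neighbouring ring carbon, a chain of three nitrogens. N3 is the nitrogen bonded to the benzene ring, N6 is the central nitrogen with the formal positive charge, and N7 is the terminal nitrogen with the formal negative charge. The right-hand partner is an alkyne, with C4 and C8 joined by the triple bond. C4 carries a bromine atom and C8 carries a methyl group.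

Which end of the azide meets which carbon? N3, the nitrogen with the aryl group, pairs with C4, the carbon with the bromine. N7, the terminal nitrogen with no substituent, pairs with C8, the carbon with the methyl group. N6 takes no new partner and stays between N3 and N7.

How are the remaining bonds drawn on the left? N3-N6 and N6-N7 are drawn as double bonds in the azide, and C4-C8 is drawn as a triple bond in the alkyne.

What is new in the product? A five-membered ring of three nitrogens and two carbons now stands in place of the open azide chain and the alkyne, with N3, N6, N7, C8 and C4 in that order around it. N3 bears the methoxyphenyl group, C4 bears the bromine and C8 bears the methyl group.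

On geometries from B3LYP-D3(BJ)/def2-SVP throughout: electronic energies in the gas phase, with barriers from the separated molecules.

Between B3LYP/def2-SVP and B3LYP-D3(BJ)/def2-SVP this step's barrier moves by -7.7 kcal/mol: from 22.4 kcal/mol to 14.7 kcal/mol.

Over 125 steps of the class, computed alike, that change has a median of -6.6 kcal/mol; its middle eight tenths run from -8.0 kcal/mol to -5.2 kcal/mol: this step lies inside that span.

What to allow for on a next step of this class computed alike: 1.4 kcal/mol around the barrier at B3LYP/def2-SVP with the class's median added, as in eight of ten or more of these steps.

This step's own sum, 15.8 kcal/mol, misses its barrier at B3LYP-D3(BJ)/def2-SVP by 1.1 kcal/mol: within the allowance.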